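Two bonds have to change in `C[C:1]#[C:3][CH2:4][O:7][S@:5](=O)CC#N>>C[C:1](=[C:3]=[CH2:4])[S:5](=O)(CC#N)=[O:7]`: C1-S5 forms and C4-O7 breaks. As drawn, from left to right, this step is a [2,3] rearrangement of a propargyl sulfinate to an allenyl sulfone. The structures ask for further changes: C3-C4 rises to a double bond, O7-S5 rises to a double bond, and the triple bond C1-C3 ends as a double bond. S5 keeps its other oxygen and its cyanomethyl group, and C1 keeps its methyl group. At the transition state the reacting atoms form a ring of five atoms.

What has to be known about that saddle point? How high does it stand, and does one height exist at all, or does the answer depend on what is counted and from where?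

A number means nothing until its terms are fixed: what follows is electronic energy at ωB97M-V/def2-TZVP on geometries from B3LYP-D3(BJ)/def2-SVP in the gas phase, with each barrier counted from the reactant at its lowest located minimum, wherever nothing else is named. On those terms the step faces a barrier that comes to 34.2 kcal/mol in electronic energy above the reactant at its lowest located minimum at ωB97M-V/def2-TZVP//B3LYP-D3(BJ)/def2-SVP in the gas phase.

Is bare electronic energy the whole account of a molecule that vibrates? Zero-point energy is the vibrational energy that a molecule retains even in its lowest vibrational state. Counting it, the step faces a barrier that comes to 32.6 kcal/mol in electronic energy with zero-point energy above the reactant at its lowest located minimum at ωB97M-V/def2-TZVP//B3LYP-D3(BJ)/def2-SVP in the gas phase. And the enthalpy? The calculation arrives at a barrier that comes to 32.3 kcal/mol in enthalpy above the reactant at its lowest located minimum at ωB97M-V/def2-TZVP//B3LYP-D3(BJ)/def2-SVP in the gas phase. Free energy is the next question, and the step comes out with a barrier that comes to 33.2 kcal/mol in free energy (harmonic, 1 atm) above the reactant at its lowest located minimum at ωB97M-V/def2-TZVP//B3LYP-D3(BJ)/def2-SVP in the gas phase. At B3LYP-D3(BJ)/def2-SVP in the gas phase, free energy (harmonic, 1 atm) in place of electronic energy moves the barrier, counted from the reactant at its lowest located minimum, by 1.0 kcal/mol: the two values count as about the same.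

Do the low modes need separate care? Treated after Grimme, they leave the step with a barrier that comes to 32.9 kcal/mol in free energy (low modes after Grimme, 1 atm) above the reactant at its lowest located minimum at ωB97M-V/def2-TZVP//B3LYP-D3(BJ)/def2-SVP in the gas phase. At B3LYP-D3(BJ)/def2-SVP in the gas phase, free energy (low modes after Grimme, 1 atm) in place of electronic energy lowers the barrier, counted from the reactant at its lowest located minimum, by 1.3 kcal/mol.

What about the standard state? The harmonic treatment at the other standard state gives a barrier that comes to 33.2 kcal/mol in free energy (harmonic, 1 M) above the reactant at its lowest located minimum at ωB97M-V/def2-TZVP//B3LYP-D3(BJ)/def2-SVP in the gas phase. The Grimme treatment there gives a barrier that comes to 32.9 kcal/mol in free energy (low modes after Grimme, 1 M) above the reactant at its lowest located minimum at ωB97M-V/def2-TZVP//B3LYP-D3(BJ)/def2-SVP in the gas phase.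

The start of the count needs the same scrutiny. A starting point of its own lies at one end of the path, and from it the step shows a barrier that comes to 34.9 kcal/mol in electronic energy above the minimum at the reactant end of the path at ωB97M-V/def2-TZVP//B3LYP-D3(BJ)/def2-SVP in the gas phase.

Where does the step lead? The step ends with a reaction energy that comes to 1.5 kcal/mol in electronic energy between the minima at the two ends of the path at B3LYP-D3(BJ)/def2-SVP in the gas phase. The path also shows a reaction energy that comes to -10.5 kcal/mol in electronic energy between the minima at the two ends of the path at ωB97M-V/def2-TZVP//B3LYP-D3(BJ)/def2-SVP in the gas phase.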